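`[Cl:3][C:5][Cl:1].[CH:8]#[CH:2]`

Two chlorine atoms, Cl3 and Cl1, sit on C5, and one hydrogen sits on each of C8 and C2, in `[Cl:3][C:5][Cl:1].[CH:8]#[CH:2]>>[Cl:3][C@@:5]1([Cl:1])[CH:8]=[CH:2]1`. As drawn, from left to right, this step is an addition of a singlet carbene to an alkyne (a cyclopropene forms). Two molecules stand on the left. One is `[Cl:3][C:5][Cl:1]`, dichlorocarbene, in which C5 carries two single bonds to chlorine and no hydrogen. The other is `[CH:8]#[CH:2]`, ethyne, with C8 and C2 joined by a triple bond and no group beyond hydrogen on either carbon. No formal charge is drawn on any atom. One molecule stands on the right, `[Cl:3][C:5]1([Cl:1])[CH:8]=[CH:2]1`, and it has a three-membered ring. The new bonds are C5-C8 and C5-C2, and C5 now carries four bonds, two to chlorine and two to carbon. C5 is the one ring carbon without a hydrogen. No bond between two atoms is gone as drawn: C8-C2 is triple on the left and double on the right. All energies are electronic energies in the gas phase; one set of geometries, optimised at B3LYP-D3(BJ)/def2-SVP, serves both levels; each reaction energy is taken between the separate, relaxed molecules of the two sides. For this step the calculation gives a reaction energy of -69.8 kcal/mol at B3LYP-D3(BJ)/def2-SVP and of -64.9 kcal/mol at ωB97M-V/def2-TZVP: the reaction energy shifts by +4.9 kcal/mol. Among the 239 steps counted for this class, the shift has a median of +6.1 kcal/mol, eight of ten from +5.0 kcal/mol to +7.3 kcal/mol; this step, one of those counted, lies under that span. For a further step in this class, its reaction energy at B3LYP-D3(BJ)/def2-SVP plus 6.1 kcal/mol stands for the one at ωB97M-V/def2-TZVP, with a margin of 1.2 kcal/mol, as far as that span reaches from the median; that margin is on the change of level alone. This step by the rule: -69.8 kcal/mol plus 6.1 kcal/mol comes to -63.7 kcal/mol, against -64.9 kcal/mol at ωB97M-V/def2-TZVP, a gap of 1.2 kcal/mol, inside the margin; a step beyond the span's end nearer the median can still lie inside the margin, which is the span's longer side.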